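`N#CC[C:1]1=[CH:6][C@@H:8](c2ccccc2)[N:2]=[N:7][CH2:9]1`

The bonds to be made and broken are to be read around C8-N2 and C9-N7 in `N#CC[C:1]1=[CH:6][C@@H:8](c2ccccc2)[N:2]=[N:7][CH2:9]1>>N#CC[C:1](/[CH:6]=[CH:8]\c1ccccc1)=[CH2:9].[N:2]#[N:7]`.

As drawn, from left to right, this step is a retro-Diels-Alder loss of dinitrogen from a 3,6-dihydropyridazine to a diene.

What stands on each side? On the left is one molecule, `N#CC[C:1]1=[CH:6][C@@H:8](c2ccccc2)[N:2]=[N:7][CH2:9]1`, a six-membered ring of four carbons and two nitrogens. It holds two double bonds, one between the carbons C1 and C6 and one between the nitrogens N2 and N7. On the right are two molecules: the open-chain diene `C=C(/C=C\c1ccccc1)CC#N` and dinitrogen, `N#N`.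

Which bonds are gone? C8-N2 breaks, and C9-N7 breaks. These two bonds are all that ties the pair of nitrogens to the carbons in the ring. Once they are gone, N2 and N7 make up a molecule of their own, and the four carbons C9, C1, C6 and C8 form an open chain.

Which bonds are new? No two atoms that stand apart on the left are joined on the right. The new bonds are new in order alone. C8-C6 rises to a double bond, and C1-C9 rises to a double bond. C6-C1 drops to a single bond. N7-N2, a double bond in the ring, rises to the triple bond of dinitrogen.

What sits at the reacting atoms? C8 carries a phenyl group and is a stereocentre on the left; on the right that stereocentre is gone, and the C8-C6 double bond is drawn Z, with the phenyl group and C1 on the same side. C1 carries a cyanomethyl group. C9 is a ring methylene on the left and the terminal methylene of the diene on the right.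

Each reaction energy is the difference between the separate, relaxed molecules of the two sides: what the product side has, less what the reactant side has; the geometries, the harmonic frequencies and the energies all come from one level, B3LYP-D3(BJ)/def2-SVP in the gas phase; the class is one in which one molecule becomes two.

This step has an electronic reaction energy of -31.3 kcal/mol; with zero-point energy it stands at -35.2 kcal/mol: a correction of -3.9 kcal/mol.

The correction is a change in zero-point energy, the energy that every vibration keeps even at absolute zero: two molecules made from one have fewer vibrations together than the one had.

Over 8,144 computed steps of every class in which one molecule becomes two (up to 24 non-hydrogen atoms), the middle one of the corrections is -3.8 kcal/mol; four in five stay between -5.0 kcal/mol and -2.4 kcal/mol; where no class is known, take 3.8 kcal/mol off the electronic reaction energy and keep a margin of 1.4 kcal/mol.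

For the 345 steps counted in this class alone the correction has a median of -4.0 kcal/mol and spans -4.3 kcal/mol to -3.7 kcal/mol in four cases of five; this step's own correction lies inside that range.

The reaction energy with zero-point energy of a further step of this class is estimated by its electronic reaction energy less 4.0 kcal/mol, the margin being 0.3 kcal/mol (how far that range reaches from its median); such a margin covers the correction alone and says nothing of how accurate either reaction energy is.

This step by the coarser rule: -35.1 kcal/mol, against -35.2 kcal/mol from the calculation, a gap of 0.1 kcal/mol, inside that rule's margin of 1.4 kcal/mol.

The class's rule on this step: -31.3 kcal/mol less 4.0 kcal/mol gives -35.3 kcal/mol, 0.1 kcal/mol from the computed -35.2 kcal/mol, inside the class's margin of 0.3 kcal/mol; on this step neither rule is the closer.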